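Start with the drawing alone: `[N-:8]=[N+:4]=[O:7].CCO[C:6](C)=[CH2:3]>>CCO[C@:6]1(C)[O:7][N:4]=[N:8][CH2:3]1`. In the alkene `CCO[C:6](C)=[CH2:3]`, C6 carries an ethoxy group and a methyl group and bears no hydrogen, while its neighbour C3 is a methylene end with two hydrogens. In `[N-:8]=[N+:4]=[O:7]`, three atoms stand in a row: N8 at one end with a formal negative charge, N4 in the middle with a formal positive charge, O7 at the other end. Neither partner holds a ring as drawn. The drawn product `CCO[C@:6]1(C)[O:7][N:4]=[N:8][CH2:3]1` joins O7 to C6, the carbon with the ethoxy and methyl groups, and N8 to C3, the methylene end. Every heavy atom of both partners appears in it. Two bonds form: O7-C6 and N8-C3. C6-C3 drops to a single bond, and O7-N4 drops to a single bond. In the product, C6 has four different neighbours: the ethoxy oxygen, the methyl carbon, O7 and C3. The product holds a ring of five atoms. As drawn, from left to right, this step is a 1,3-dipolar cycloaddition of nitrous oxide to an alkene.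

Everything past this point needs the calculation. For its numbers, unless the sentence names something else, read every energy as electronic energy at B3LYP-D3(BJ)/def2-SVP in the gas phase and every barrier as measured from the complex of the two partners. For its bonds, bond orders are Wiberg bond orders in the IAO basis and charges are IAO charges.

Where does the transition state lie? The transition state lies at 37% of the stretch of the path in which the bonds change. Take O7-C6 and N8-C3 at that same place: once 37% of the stretch of the path in which the bonds change lies behind, the electronic energy at B3LYP-D3(BJ)/def2-SVP in the gas phase has come to 27.1 kcal/mol above the complex of the two partners; O7-C6 measures 2.26 Å (bond order 0.22), N8-C3 measures 1.97 Å (0.47). The calculation finds for this step a barrier that comes to 27.1 kcal/mol in electronic energy above the complex of the two partners at B3LYP-D3(BJ)/def2-SVP in the gas phase. Beside it stands a barrier that comes to 31.6 kcal/mol in electronic energy above the complex of the two partners at ωB97M-V/def2-TZVP//B3LYP-D3(BJ)/def2-SVP in the gas phase.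

Does one new bond run ahead of the other, or do the two change in step? Along the path O7-C6 lags behind N8-C3. How far along the stretch has each bond made half of its change? N8-C3 has made half of its change by 39% of the stretch of the path in which the bonds change, and O7-C6 has made half of its change by 65% of that stretch. Along the path the bonds change in one stage. Is this transition state early or late? Judged by how far the bond changes have come at the transition state, 36% on average (under 40% early, over 60% late), the transition state is early; the per cent of the stretch says where it lies on the way, which is another measure.

Past the transition state, what bond order has N8-C3 reached, and what of O7-C6? Once 74% of the stretch of the path in which the bonds change lies behind, the electronic energy at B3LYP-D3(BJ)/def2-SVP in the gas phase has come to 12.2 kcal/mol above the complex of the two partners; O7-C6 measures 1.90 Å (bond order 0.53), N8-C3 measures 1.54 Å (0.93). And O7-C6: how long is it near the close of the stretch? Once 97% of that stretch lies behind, the energy has come to 0.6 kcal/mol; O7-C6 measures 1.58 Å (bond order 0.78), N8-C3 measures 1.48 Å (0.98). The path goes on beyond the point at 97% of that stretch: the energy there is still 5.3 kcal/mol above the minimum at the product end of the path. The calculation gives a reaction energy that comes to -4.7 kcal/mol in electronic energy between the minima at the two ends of the path at B3LYP-D3(BJ)/def2-SVP in the gas phase. B3LYP-D3(BJ)/def2-SVP puts this step's reaction energy too high: on the same geometries ωB97M-V/def2-TZVP gives -11.9 kcal/mol.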